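Two bonds change outright in `C(=C\[C:4]([O:3][CH2:2][CH:1]=[CH2:6])=[CH:8]/N1CCCCC1=O)/CN1CCN(c2ccccc2OC(C)C)CC1>>C1N(C/C=C/[C:4](=[O:3])[C@@H:8](N2CCCCC2=O)[CH2:6][CH:1]=[CH2:2])CCN(C1)c1ccccc1OC(C)C`: C6-C8 forms and C2-O3 breaks. In kind, the step is the Claisen rearrangement of an allyl enol ether.

What else has to change for those two bonds to be made and broken? In the reactant, O3 joins C2 to C4, C1 stands between C2 and the terminal methylene carbon C6, and C4 is double-bonded to C8. Comparing the two drawings, C4-C8 drops to a single bond and O3-C4 rises to a double bond. On the allyl part, C6-C1 becomes single and C1-C2 rises to a double bond.

Which groups sit on the reacting atoms? C8 carries one hydrogen and the nitrogen of a six-membered ring amide. C4 carries a carbon chain with a double bond of its own, capped by a piperazine ring that bears a phenyl ring with an isopropoxy group. In the product C8 is a stereocentre, bonded to hydrogen, the ring nitrogen, C4 and C6.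

How long are the two key bonds at the transition state? For the bond that breaks, the calculation gives a C2-O3 separation of 1.44 Å at the reactant end and C2-O3 measuring 1.93 Å at the transition state. For the bond that forms, the optimised structures have C6-C8 of length 2.21 Å at the transition state and C6-C8 measuring 1.53 Å at the end of the path.

How much bonding do these contacts carry? In what follows, the Wiberg bond orders stem from GFN2-xTB. The saddle point has C6-C8 with a bond order of 0.33 at the saddle and C2-O3 with a bond order of 0.42.

And the bonds around them, drawn as single on one side and double on the other? The saddle point has C4-C8 with a bond order of 1.35 and O3-C4 with a bond order of 1.37. On the allyl part it has C1-C2 with a bond order of 1.41 and C6-C1 with a bond order of 1.51.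

How high does the barrier lie, and where does the step finish in energy? The zero is the starting minimum, with gas-phase electronic energy, unless said otherwise. Both geometries and energies come from a neural network potential, OrbMol v2. For this step the calculation yields a barrier of 27.0 kcal/mol. The step as drawn has a reaction energy of -25.1 kcal/mol, between the path's two minima. One initial conformer underlies the barrier. The potential approximates ωB97M-V with def2-TZVPD. A correction fitted to DFT on steps of this kind lowered the energy of the saddle point by three tenths of a kcal/mol.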